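`CO[C:5]1=[C:2](C)[CH2:1][S:3](=O)(=O)[CH2:6]1`

What becomes of C1-S3 and C6-S3 in `CO[C:5]1=[C:2](C)[CH2:1][S:3](=O)(=O)[CH2:6]1>>CO[C:5]([C:2](C)=[CH2:1])=[CH2:6].O=[S:3]=O`, and what margin belongs on the barrier of a further step of its class? The step drawn here, read from left to right, is a cheletropic loss of sulfur dioxide from a 3-sulfolene to a diene. C1-S3 and C6-S3 have to break, and no bond forms between atoms that stood apart in the reactant. The reactant `CO[C:5]1=[C:2](C)[CH2:1][S:3](=O)(=O)[CH2:6]1` is a five-membered ring of S3, C1, C2, C5 and C6, with a double bond between C2 and C5. S3 carries two oxygens and is bonded to the two methylene carbons C1 and C6. C2 bears a methyl group, and C5 bears a methoxy group. S3 leaves with its two oxygens as sulfur dioxide, `O=S=O`. C1-C2 rises to a double bond, C5-C6 rises to a double bond, and C2-C5 drops to a single bond. The other product, `[CH2:1]=[C:2](C)[C:5](=[CH2:6])OC`, is a diene whose four-carbon chain runs C1, C2, C5, C6, with a methylene group at each end. One level serves throughout, B3LYP-D3(BJ)/def2-SVP, and the energies are electronic; the zero of every barrier is the reactant at its lowest located minimum; no structure was relaxed in a solvent model: each such model acts on the gas-phase geometries as they are. This step has a barrier of 17.9 kcal/mol in the gas phase and one of 18.1 kcal/mol in a conductor-like polarizable continuum model of toluene; that makes a shift of +0.2 kcal/mol. With 494 steps of this class counted, the same change of medium shifts the barrier by +0.7 kcal/mol in the median, and by +0.1 kcal/mol to +1.2 kcal/mol in eight of ten; this step is one of the counted; it lies within that span. If a further step of this class is in question, the barrier in the conductor-like model of toluene is estimated as the one in the gas phase plus 0.7 kcal/mol, plus or minus 0.6 kcal/mol (so far does the span reach from its median); what the margin covers is the shift's spread among the counted steps, not a model's error; the margin of this class is larger than half of its median shift (0.6 kcal/mol against 0.7 kcal/mol): in eight of ten counted steps the barrier shifts the same way, by +0.1 kcal/mol at one end and +1.2 kcal/mol at the other. With this step's own numbers the rule reads 17.9 kcal/mol plus 0.7 kcal/mol, or 18.6 kcal/mol; in the conductor-like model of toluene the calculation finds 18.1 kcal/mol, a distance of 0.5 kcal/mol, inside the margin; had nothing been added, only 0.2 kcal/mol would lie between the two: this step is served better without the rule. With the geometries unchanged, a better level, ωB97M-V/def2-TZVP, gives this step a gas-phase barrier of 31.4 kcal/mol.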